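I start with the drawing: `COCCC[C@:7](C)([CH3:8])[Se@:3](C)=[O:6]>>COCCC[C:7](C)=[CH2:8].C[Se:3][OH:6]`.

C7 is the carbon that carries selenium. It holds Se3, C8, a second methyl group and a three-carbon chain that ends in a methoxy group. C8 is itself a methyl group, and H8 is one of its hydrogens. Se3 holds O6 and a methyl group of its own. That places the reacting atoms.

Now I go through the bonds. H8-O6 forms. H8-C8 breaks. C7-Se3 breaks. C8-C7 rises to a double bond, and Se3-O6 drops to a single bond. One bond forms and two break, and I commit to that count. H8 ends on O6, and Se3 leaves with O6 and its methyl group as the second product.

As drawn, from left to right, this step is a selenoxide syn elimination.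

I fix the ground next. The calculation optimised the saddle point and the minima on both sides at B3LYP-D3(BJ)/def2-SVP, and B3LYP-D3(BJ)/def2-TZVP and M06-2X/6-31G(d) are single points on those structures. Three questions stand open. How high is the barrier? How far does that number differ from level to level? What is the reaction energy at each level?

Energies are given in electronic energy at B3LYP-D3(BJ)/def2-SVP in the gas phase and a barrier is counted from the reactant at its lowest located minimum, unless something else is named.

Shifts come before barriers. I begin with the level whose name differs only in the basis set. Going from B3LYP-D3(BJ)/def2-SVP to B3LYP-D3(BJ)/def2-TZVP//B3LYP-D3(BJ)/def2-SVP, in electronic energy in the gas phase, moves the barrier, counted from the reactant at its lowest located minimum, by 0.1 kcal/mol: the two values count as about the same. Then I take the level that differs in functional and basis set alike. Going from B3LYP-D3(BJ)/def2-SVP to M06-2X/6-31G(d)//B3LYP-D3(BJ)/def2-SVP, in electronic energy in the gas phase, raises the barrier, counted from the reactant at its lowest located minimum, by 6.1 kcal/mol.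

Now I write down the barriers themselves, the geometry's own level first, then the two others in the order I just used. One set of structures, the saddle point and the minima on both sides as optimised at B3LYP-D3(BJ)/def2-SVP, gives a barrier in electronic energy above the reactant at its lowest located minimum in the gas phase of 19.9 kcal/mol at B3LYP-D3(BJ)/def2-SVP, 20.0 kcal/mol at B3LYP-D3(BJ)/def2-TZVP and 26.0 kcal/mol at M06-2X/6-31G(d).

One question is left, the reaction energy. I set the separate molecules of the two sides against each other, level by level, in that order. The calculation gives a 5.8 kcal/mol reaction energy in electronic energy between the separate, relaxed molecules of the two sides at B3LYP-D3(BJ)/def2-SVP in the gas phase. Next comes a 3.2 kcal/mol reaction energy in electronic energy between the separate, relaxed molecules of the two sides at B3LYP-D3(BJ)/def2-TZVP//B3LYP-D3(BJ)/def2-SVP in the gas phase. The third value is a 5.2 kcal/mol reaction energy in electronic energy between the separate, relaxed molecules of the two sides at M06-2X/6-31G(d)//B3LYP-D3(BJ)/def2-SVP in the gas phase.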